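`CC[S+:2]([CH2:5][CH3:8])[CH-:3]c1ccc(F)cc1`

Three bonds to track: H8-C3 forms, H8-C8 breaks, C5-S2 breaks. The step as drawn: `CC[S+:2]([CH2:5][CH3:8])[CH-:3]c1ccc(F)cc1>>[CH2:8]=[CH2:5].CC[S:2][CH2:3]c1ccc(F)cc1`. The reactant is `CC[S+:2]([CH-:3]c1ccc(F)cc1)[CH2:5][CH3:8]`, with a positive formal charge on S2 and a negative formal charge on C3. C3 carries one hydrogen and the fluorine-bearing benzene ring. S2 carries C3 and two ethyl groups; the labelled ethyl group is attached through C5, and its methyl end, C8, holds H8. The unlabelled ethyl group and the ring keep all their bonds as drawn. H8 starts on C8 and ends on C3, so one hydrogen connects two of the bond changes. S2 has three carbon neighbours in the reactant and two in the sulfide `CCSCc1ccc(F)cc1`, where it is a neutral sulfur. C8-C5 rises to a double bond in `C=C`, the other product. As drawn, from left to right, this step is an alpha',beta elimination of a free sulfonium ylide over five centres, the ylide carbon taking the beta hydrogen, giving an alkene and a sulfide.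

Two things are open from the drawing alone: where the top of the path lies, and how the bonds to H8 relate to one another. Conventions for these notes: unless the sentence names something else, read every energy as electronic energy at B3LYP-D3(BJ)/def2-SVP in the gas phase and every barrier as measured from the minimum at the reactant end of the path. By bond order is meant the Wiberg bond order in the IAO basis.

Now the path, read from the reactant end. Along the path the bonds change in one stage. Where does the transition state lie? The transition state comes at 55% of the stretch of the path in which the bonds change. How high is it? The calculation gives a 12.0 kcal/mol barrier at B3LYP-D3(BJ)/def2-SVP in the gas phase, in electronic energy, above the minimum at the reactant end of the path. Right beside that stands a 21.2 kcal/mol barrier at ωB97M-V/def2-TZVP//B3LYP-D3(BJ)/def2-SVP in the gas phase, in electronic energy, above the minimum at the reactant end of the path.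

Look at H8, with its bonds to C3 and C8, and at C5-S2 there. In the calculation, once 55% of the stretch of the path in which the bonds change lies behind, the electronic energy at B3LYP-D3(BJ)/def2-SVP in the gas phase has come to 12.0 kcal/mol above the minimum at the reactant end of the path; H8-C3 measures 1.63 Å (bond order 0.28), H8-C8 measures 1.24 Å (0.65), C5-S2 measures 2.45 Å (0.37). How far have the three forming and breaking bonds come at this point? Early or late is judged here by the bond orders: on average the three forming and breaking bonds have come 39% of their way at the transition state (early under 40%, late over 60%), which makes it early; the place on the way, in per cent of the stretch, is a second measure. Which of them has moved furthest at the transition state? C5-S2 is further along than H8-C3 at the transition state, and at the transition state, C5-S2 is further along than H8-C8. Do H8-C8 and H8-C3 change together or one after the other? Along the path H8-C8 and H8-C3 change together. By which point on the stretch has each bond made half of its change? H8-C3 has made half of its change by 61% of the stretch of the path in which the bonds change, H8-C8 has made half of its change by 60% of that stretch, and C5-S2 has made half of its change by 52% of that stretch.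

The next point to look at has the same three bonds, H8-C3, H8-C8 and C5-S2. Then, once 99% of the stretch of the path in which the bonds change lies behind, the electronic energy at B3LYP-D3(BJ)/def2-SVP in the gas phase has come to 16.6 kcal/mol below the minimum at the reactant end of the path; H8-C3 measures 1.11 Å (bond order 0.90), H8-C8 measures 2.13 Å (0.03), C5-S2 measures 2.83 Å (0.06). At 99% of that stretch the path is not yet at its end: the energy there lies 8.2 kcal/mol above the minimum at the product end of the path. Overall the step has a reaction energy of -24.8 kcal/mol at B3LYP-D3(BJ)/def2-SVP in the gas phase, in electronic energy, between the minima at the two ends of the path.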